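`c1ccc(-[c:8]2nc[cH:7][n:2][n:4]2)cc1.Br[C:3]#[CH:5]`

A phenyl group sits on C8 of the triazine, and the ring neighbours of C8 are N4 and an unlabelled ring nitrogen. C7 carries a hydrogen, and its ring neighbours are N2 and an unlabelled ring carbon. In the alkyne, bromine sits on C3 and hydrogen on C5. The step as drawn is `c1ccc(-[c:8]2nc[cH:7][n:2][n:4]2)cc1.Br[C:3]#[CH:5]>>Br[c:3]1[cH:7]cn[c:8](-c2ccccc2)[cH:5]1.[N:2]#[N:4]`. As drawn, from left to right, this step is a Diels-Alder reaction of a triazine or pyridazine with an alkyne in which dinitrogen leaves in the same kinetic step. From the saddle point the path followed at this level leads down to the aromatic ring and dinitrogen and passes the bicyclic adduct's geometry without stopping at a minimum. The triazine `c1ccc(-[c:8]2nc[cH:7][n:2][n:4]2)cc1` is a six-membered ring of three nitrogen atoms and three carbon atoms with one phenyl substituent. Its partner, bromoacetylene `[CH:5]#[C:3]Br`, is a two-carbon alkyne. The product side holds the substituted pyridine `Br[c:3]1[cH:7]cn[c:8](-c2ccccc2)[cH:5]1` and dinitrogen `[N:2]#[N:4]`. The pyridine is a six-membered ring with one nitrogen atom and five carbon atoms. C8-C5 is a new bond, joining the phenyl-bearing carbon to the hydrogen-bearing alkyne carbon. C7-C3 is a new bond as well, joining the other ring carbon to the bromine-bearing alkyne carbon. C8-N4 breaks, and N2-C7 breaks. N4-N2, a ring bond in the triazine, is the triple bond of dinitrogen on the product side. C5-C3, the triple bond of the alkyne, is a ring bond of the pyridine. In the pyridine, C5 stands between C8 and C3, and C3 stands between C5 and C7. The bromine on C3 lies opposite the ring nitrogen, and the phenyl group on C8 lies next to it. The geometries come from B3LYP-D3(BJ)/def2-SVP and stay the same at both levels; all energies are electronic energies in the gas phase; a reaction energy is the difference between the separate, relaxed molecules of the two sides. This step's reaction energy is -100.4 kcal/mol at B3LYP/def2-SVP and -103.5 kcal/mol at B3LYP-D3(BJ)/def2-SVP; that is a shift of -3.1 kcal/mol. Among the 156 steps counted for this class, shifts run from -5.6 kcal/mol to -2.8 kcal/mol in eight cases of ten, with a median of -3.9 kcal/mol; this step is among those counted and lies inside that span. As to a further step of the class, the reaction energy at B3LYP-D3(BJ)/def2-SVP is estimated as the one at B3LYP/def2-SVP less 3.9 kcal/mol, with a margin of 1.7 kcal/mol, as far as that span reaches from the median; the margin is on the shift between the two levels alone, not on how accurate either level is. Applied to this step, the rule turns -100.4 kcal/mol into -104.3 kcal/mol (less 3.9 kcal/mol); the calculation at B3LYP-D3(BJ)/def2-SVP has -103.5 kcal/mol, 0.8 kcal/mol away, inside the margin.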